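Which groups sit on or next to the reacting atoms in `C/[N:4]=[N+:7](\C)[N-:2]c1ccc(F)cc1.[CH:8]#[CH:6]>>C[N:4]1[N:7](C)[N:2](c2ccc(F)cc2)[CH:6]=[CH:8]1`? N4 carries a methyl group, and its neighbour N7 carries a second one. N2, at the other end of the chain of nitrogens, carries a phenyl ring with a fluorine opposite the nitrogen. C6 and C8 carry one hydrogen each and nothing else.

What do the formal charges look like as drawn? N7 bears the plus charge and N2 the minus charge, while N4 is neutral and joined to N7 by a double bond. N2 and N7 are joined by a single bond. The partner, acetylene, has a triple bond between C8 and C6.

Which atom meets which? N4 ends up bound to C8, and N2 ends up bound to C6. The chain reaches the two carbons with both of its ends, and N7 in the middle takes no new bond.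

What does that make of the structures? N4-C8 and N2-C6 are new bonds in the same step. N4-N7 drops to a single bond, and C8-C6 drops to a double bond. The product `C[N:4]1[CH:8]=[CH:6][N:2](c2ccc(F)cc2)[N:7]1C` has a ring of five atoms, with N4, N7, N2, C6 and C8 in turn around it, and its three nitrogens bear no formal charge.

Which parts stand aside? The two methyl groups, the phenyl ring and its fluorine carry no label, and no bond at them forms or breaks. They stay on N4, N7 and N2 in the product.

What shape do the reacting atoms take at the saddle point? At the transition state they form a ring of five atoms.

Each number in a solvent rests on single points at the gas-phase geometries, in electronic energy at B3LYP-D3(BJ)/def2-SVP, and is set against the gas phase; the barrier is counted from the complex of the two partners; up to 0.5 kcal/mol counts as about the same. The calculation finds a barrier of 17.9 kcal/mol in the gas phase.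

Acetonitrile raises the barrier by 1.4 kcal/mol in the conductor-like model and raises it by 1.1 kcal/mol in SMD. Toluene raises the barrier by 0.8 kcal/mol in the conductor-like model and raises it by 0.3 kcal/mol in SMD: the second counts as about the same as in the gas phase. Acetonitrile leaves the barrier 0.6 kcal/mol above where toluene leaves it, both in the conductor-like model.

The charges are IAO charges. The labelled atoms are the nitrogens N2, N4 and N7 and the carbons C6 and C8 as drawn, and at them N4-C8 and N2-C6 form, N4-N7 drops to a single bond and C8-C6 drops to a double bond. The labelled atoms bear 0.26 e less charge, whatever its sign, at the transition state than at the reactant end of the path. Of every 100 steps computed alike whose labelled atoms bear over 0.10 e less charge, signs aside, at the transition state, acetonitrile in the conductor-like model lowers the barrier in 31, leaves it about the same in 35 and raises it in 34: this step is one of the 34 with the higher barrier; in SMD acetonitrile raises this step's barrier.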